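`FC(F)(F)[C:9]#[N+:8][O-:5].C/[CH:4]=[CH:2]\CO`

Let us walk through this one slowly, and you follow with the drawing before you. Look at the ring of five atoms in which the bonds change: C9, N8 and O5 come from one molecule, C2 and C4 from the other. The three-atom partner is `FC(F)(F)[C:9]#[N+:8][O-:5]`. In it C9 carries a trifluoromethyl group and is drawn with a triple bond to N8, N8 has a formal positive charge, and O5 at the end of the chain has a formal negative charge. The two-atom partner is `C/[CH:4]=[CH:2]\CO`, an alkene in which C4 bears a methyl group and C2 bears a hydroxymethyl group. The product is `C[C@H:4]1[O:5][N:8]=[C:9](C(F)(F)F)[C@H:2]1CO`, and you can trace the ring in it atom by atom: C4, O5, N8, C9, C2 and back to C4.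

Which bonds must change? Read them off the drawings. C9-C2 forms. O5-C4 forms. C9-N8 drops to a double bond, and C2-C4 drops to a single bond. The methyl group stays on C4, the hydroxymethyl group stays on C2, and the trifluoromethyl group stays on C9.

That leaves you with questions the drawings cannot settle. Does the ring close in one go, or is there a stop on the way? Where on the path does the transition state lie? How high is it? And how far has each of the two new bonds come at a given place?

Two conventions, then we start walking. For the bookkeeping of the bonds, the charges are IAO charges and the bond orders are of Wiberg's kind, in the IAO basis. For the energies, barriers are counted from the complex of the two partners; unless something else is named they are given in electronic energy, in the gas phase, at B3LYP-D3(BJ)/def2-SVP.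

Start at the reactant end and look at the two gaps that have to close, the one between C9 and C2 and the one between O5 and C4. In the calculation, at 2% of the stretch of the path in which the bonds change the electronic energy at B3LYP-D3(BJ)/def2-SVP in the gas phase is 8.1 kcal/mol above the complex of the two partners, with C9-C2 at 2.57 Å (bond order 0.06), O5-C4 at 2.72 Å (0.05).

Now, how many stages are there? On that, the path has a single stage. So there is a single summit to look for. Where is it? In the computed path the transition state comes at 27% of the stretch of the path in which the bonds change, and judged by how far the bond changes have come, the transition state is early. How high is it? The summit stands for an 11.9 kcal/mol barrier in electronic energy above the complex of the two partners at B3LYP-D3(BJ)/def2-SVP in the gas phase. A second energy on the same geometries gives a 13.5 kcal/mol barrier in electronic energy above the complex of the two partners at ωB97M-V/def2-TZVP//B3LYP-D3(BJ)/def2-SVP in the gas phase.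

Next, take the two new bonds one at a time and ask where each has its midpoint. For the carbon-carbon bond, C9-C2 reaches half of its change at 43% of the stretch of the path in which the bonds change. For the carbon-oxygen bond, O5-C4 reaches half of its change at 55% of that stretch.

Finally, go to the product end and look again at the same two distances, which are now ring bonds, and at the energy beside them. The calculation finds that at 99% of the stretch of the path in which the bonds change the electronic energy at B3LYP-D3(BJ)/def2-SVP in the gas phase is 37.5 kcal/mol below the complex of the two partners, with C9-C2 at 1.56 Å (bond order 0.96), O5-C4 at 1.64 Å (0.82).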